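Notes on the azide and the alkyne, starting with what sits where. The azide `Fc1c(F)c(F)c([N:1]=[N+:3]=[N-:9])c(F)c1F` carries a pentafluorophenyl ring on N1, while N3 and N9 carry no group at all. The alkyne `C[C:4]#[C:5]c1ccoc1` has a methyl group on C4 and a furan ring on C5. That alkyne has two different ends, and the azide has two different ends too, so two pairings are possible.

Path 1 is drawn as `Fc1c(F)c(F)c([N:1]=[N+:3]=[N-:9])c(F)c1F.C[C:4]#[C:5]c1ccoc1>>C[c:4]1[n:1](-c2c(F)c(F)c(F)c(F)c2F)[n:3][n:9][c:5]1-c1ccoc1`. Here N1-C4 and N9-C5 form, which leaves the methyl group next to the ring-bearing N1 and the furan next to the bare N9. Path 2 is drawn as `Fc1c(F)c(F)c([N:1]=[N+:3]=[N-:9])c(F)c1F.C[C:4]#[C:5]c1ccoc1>>C[c:4]1[n:9][n:3][n:1](-c2c(F)c(F)c(F)c(F)c2F)[c:5]1-c1ccoc1`. Here N1-C5 and N9-C4 form, so the furan and the pentafluorophenyl ring end up on neighbouring atoms. Each product holds a ring of five atoms, three nitrogens and two carbons, and N3 stays between N1 and N9 on both drawings. No bond is drawn as breaking on either side.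

Which end of the azide should go to which carbon? The forecaster reasoned that the perfluorinated ring would drain N1 and make it the electrophilic end, with N9 staying nucleophilic, but that ranking is mistaken: in an azide the substituted nitrogen is the nucleophilic end and the terminal nitrogen the electrophilic one. It reasoned that the furan would raise the alkyne's donor orbital and put the largest donor coefficient on C4, with C5 as the better acceptor site. From that mistaken view of the azide, the forecaster argued that path 1 would pair matching ends, C4 with N1 and C5 with N9. It thought that on path 2 the two rings would sit too near each other around N1, while on path 1 the small methyl group would take that place. The forecaster expected that path 1 would have the lower barrier.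

Unless something else is named, an energy here is an electronic energy at ωB97M-V/def2-TZVP on geometries from B3LYP-D3(BJ)/def2-SVP in the gas phase and a barrier is counted from the separated molecules. The blind forecast that path 1 would have the lower barrier does not hold: the barrier in electronic energy above the separated molecules at ωB97M-V/def2-TZVP//B3LYP-D3(BJ)/def2-SVP in the gas phase on path 2, 18.2 kcal/mol, and that on path 1, 19.2 kcal/mol, are about the same.

Now the geometry behind those two barriers. The optimised saddle point of path 1 has the reacting atoms in a ring of five, and N9-C5 at the transition state of path 1, 2.14 Å, is shorter than N1-C4, 2.28 Å. Turning to the other saddle point, N9-C4 at the transition state of path 2, 2.09 Å, is shorter than N1-C5, 2.31 Å.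

Bond orders come next, and the bond orders are of Wiberg's kind, in the IAO basis, at B3LYP-D3(BJ)/def2-SVP. N1-C4 has covered 19% of the way to its product bond order at the transition state of path 1, and N9-C5 has covered 24% of the way to its product bond order. On the other path, N1-C5 has covered 17% of the way to its product bond order at the transition state of path 2, and N9-C4 has covered 26% of the way to its product bond order. Placing both saddle points on the way from reactants to products, the transition state is early in both paths.

At the end of each path stands its product, with the two rings placed differently. For these two, the reaction energy in electronic energy between the separate, relaxed molecules of the two sides at ωB97M-V/def2-TZVP//B3LYP-D3(BJ)/def2-SVP in the gas phase on path 2, -70.4 kcal/mol, and that on path 1, -70.7 kcal/mol, are about the same.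

Back to the two barriers, side by side. In the calculation, the barrier in electronic energy above the separated molecules at ωB97M-V/def2-TZVP//B3LYP-D3(BJ)/def2-SVP in the gas phase of path 1 and that of path 2 lie 1.0 kcal/mol apart, which counts as about the same. Path 2 and path 1 lie too close to name a winner.

One last look, at the level used for the geometries: the barrier in electronic energy above the separated molecules at B3LYP-D3(BJ)/def2-SVP in the gas phase on path 2, 12.0 kcal/mol, is lower than that on path 1, 13.4 kcal/mol.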